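`[CH2:2]=[N+:4]=[N-:5].CC(=O)c1ccc([C:1]#[CH:9])cc1`

I begin with the ring of five atoms in which the bonds change: C2, N4, N5, C1 and C9. Here is the step as drawn: `[CH2:2]=[N+:4]=[N-:5].CC(=O)c1ccc([C:1]#[CH:9])cc1>>CC(=O)c1ccc([C:1]2=[CH:9][CH2:2][N:4]=[N:5]2)cc1`. As drawn, from left to right, this step is a 1,3-dipolar cycloaddition of a diazo compound to an alkyne.

I read the left side. C2 is the methylene carbon of the diazo compound. It is bonded to N4, and N4 is bonded to the terminal nitrogen N5. N4 carries the formal positive charge, N5 the formal negative charge. C1 and C9 are the two carbons of the alkyne. C9 bears a hydrogen. C1 bears the benzene ring, and that ring carries an acetyl group opposite to C1.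

Now I read the right side. Two bonds form: C2-C9 and N5-C1. C2-C9 closes one side of the ring, N5-C1 the other. C2-N4 is drawn double on the left and single on the right. C9-C1 is drawn triple on the left and double on the right. The benzene ring and the acetyl group are drawn alike on both sides. That settles the drawing.

Now I fix my terms: energies are given in electronic energy at B3LYP-D3(BJ)/def2-SVP in the gas phase, unless something else is named, and a barrier is counted from the complex of the two partners. By bond order is meant the Wiberg bond order in the IAO basis, by charge the IAO charge.

I follow the path from the reactant end. The atoms to watch are C2 and C9, then N5 and C1. In the calculation, at 2% of the stretch of the path in which the bonds change the electronic energy at B3LYP-D3(BJ)/def2-SVP in the gas phase is 9.5 kcal/mol above the complex of the two partners, with C2-C9 at 2.55 Å (bond order 0.08), N5-C1 at 2.77 Å (0.04).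

Where does the transition state lie? The transition state comes at 26% of the stretch of the path in which the bonds change. How high does it stand? For the climb I take a barrier in electronic energy above the complex of the two partners at B3LYP-D3(BJ)/def2-SVP in the gas phase that comes to 16.0 kcal/mol. Right beside it I set a barrier in electronic energy above the complex of the two partners at ωB97M-V/def2-TZVP//B3LYP-D3(BJ)/def2-SVP in the gas phase that comes to 19.1 kcal/mol.

How far have the two forming bonds come at that point? The two forming bonds have made 25% of their change in bond order at the transition state, on average: by that measure (under 40% early, over 60% late) it is early; where it lies on the way, in per cent of the stretch, is another measure. Which of the two, C2-C9 or N5-C1, has come further? At the transition state, N5-C1 is less advanced than C2-C9. Do they change together or one after the other? Along the path C2-C9 changes before N5-C1. Where does each reach the middle of its change? C2-C9 reaches half of its change at 35% of the stretch of the path in which the bonds change, and N5-C1 reaches half of its change at 65% of that stretch. The path runs in one stage.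

I go on along the path and look at C2 and C9, then N5 and C1, once more. I find that at 99% of the stretch of the path in which the bonds change the electronic energy at B3LYP-D3(BJ)/def2-SVP in the gas phase is 39.2 kcal/mol below the complex of the two partners, with C2-C9 at 1.50 Å (bond order 1.03), N5-C1 at 1.56 Å (0.97). The point at 99% of that stretch is not the path's end: its energy stands 12.6 kcal/mol above the minimum at the product end of the path. The calculation gives a reaction energy in electronic energy between the minima at the two ends of the path at B3LYP-D3(BJ)/def2-SVP in the gas phase that comes to -51.8 kcal/mol.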